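The bonds to make and break carry their atom labels in this reaction: `CO[c:5]1[cH:2][cH:3]oc(=O)[cH:4]1.C[C:1]#[C:7]C>>CO[C:5]1=[CH:2][C@H:3]2OC(=O)[C@@H:4]1[C:1](C)=[C:7]2C`. The step drawn here, read from left to right, is a Diels-Alder reaction of a 2-pyrone with an alkyne. C4-C1 and C3-C7 are the two bonds to make. No bond has to be broken outright, and the remaining changes are changes of bond order. The pyrone is a six-membered ring of five carbons and one oxygen. Going round it, C4 bears a hydrogen, C5 bears the methoxy group, and C2 and C3 each bear a hydrogen. C3 is joined to the ring oxygen and C4 to the carbonyl carbon, so the lactone unit links the two ends of the carbon chain C4, C5, C2, C3. The partner is the alkyne: C1 and C7 are its two triple-bonded carbons, and each bears a methyl group. C1 is the carbon that bonds to C4, and C7 is the one that bonds to C3. In the pyrone ring, C4-C5 drops to a single bond, C2-C3 drops to a single bond, and C5-C2 rises to a double bond. In the alkyne, the triple bond C1-C7 becomes a double bond. The product is a bridged bicycle with C3 and C4 as its bridgehead carbons, each now holding its hydrogen and a new bond to a former alkyne carbon. Three two-atom bridges span them: C5 and C2, with the methoxy group on C5; C1 and C7, with their methyl groups; and the ring oxygen with the carbonyl carbon, so the lactone unit remains in place. Barriers from the separated molecules, in electronic energy, in the gas phase, on geometries optimised at B3LYP-D3(BJ)/def2-SVP. -9.6 kcal/mol: by so much this step's barrier moves from B3LYP/def2-SVP, 34.6 kcal/mol, to B3LYP-D3(BJ)/def2-SVP, 25.0 kcal/mol. That move has a median of -9.9 kcal/mol in its class (163 steps computed alike) and runs from -11.0 kcal/mol to -8.7 kcal/mol in eight of ten: this step lies inside that span. For a next step of this class computed alike: add the class's median to the barrier at B3LYP/def2-SVP and allow for 1.2 kcal/mol: in eight of ten or more of these steps the sum lay that near the barrier at B3LYP-D3(BJ)/def2-SVP. On this step itself 34.6 kcal/mol with the median added gives 24.7 kcal/mol, 0.3 kcal/mol from the 25.0 kcal/mol at B3LYP-D3(BJ)/def2-SVP: within that allowance; without the median added the miss is 9.6 kcal/mol; this step is itself among the 163 steps counted.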